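`c1cc[c:6]([N+:5]#[C-:3])c(C2CCC2)c1`

Two bonds have to change here: C6-C3 has to be made and C6-N5 has to be broken, as you can read from the reaction as drawn, `c1cc[c:6]([N+:5]#[C-:3])c(C2CCC2)c1>>c1cc[c:6]([C:3]#[N:5])c(C2CCC2)c1`. As drawn, from left to right, this step is a rearrangement of an isocyanide to a nitrile.

What are you looking at on the left? You see a benzene ring, six carbons, with substituents on two neighbouring ring carbons. One of these carbons is C6, and it carries the isocyano group through the nitrogen N5. The other carries a cyclobutyl group, a saturated ring of four carbons, joined to the benzene ring by a single bond. No partner is drawn on either side of the arrow: one molecule stands on the left and one on the right.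

Which atoms carry formal charges? Two do: N5 is drawn with a plus charge and C3 with a minus charge. N5 has two neighbours, C6 and C3, while C3 has N5 as its one neighbour and stands at the end of the group. A triple bond joins these two atoms, and you find that triple bond drawn on both sides of the arrow.

What has to happen at C6, then? C6-N5 breaks and C6-C3 forms. Three atoms take part in these changes: C6, N5 and C3. And the cyclobutyl group? None of its bonds stands among the changes, and it is drawn identically on both sides.

What is new on the right? C6 now bears C3, N5 is the terminal atom with C3 as its one neighbour, and the formal charges are gone: the ring now carries a cyano group.

Counted from the reactant at its lowest located minimum; in this class one molecule passes through the saddle point; all at B3LYP-D3(BJ)/def2-SVP in the gas phase, the geometries and harmonic frequencies too. Added here is the change in zero-point energy, the energy that a molecule's vibrations keep even at absolute zero. A correction of -1.6 kcal/mol leads from 41.3 kcal/mol in electronic energy to 39.7 kcal/mol with zero-point energy. Four in five of 192 counted reactions of the class show a correction from -1.8 kcal/mol to -1.6 kcal/mol, median -1.6 kcal/mol. What to try on a further reaction of the class: take off 1.6 kcal/mol, allow a margin of 0.2 kcal/mol; at least four cases in five stayed inside that. Here: 39.7 kcal/mol with the median correction, 39.7 kcal/mol by the calculation: 0.0 kcal/mol apart, inside the margin.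

How often such an estimate holds was counted on some computed cases of the class; for further cases it may hold less often.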